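Let us begin with what is on the board. The alcohol `C[CH2:5][OH:7]` has a methyl group on C5, and C5 also bears O7 and H5, with H7 on O7. The imine `[CH2:9]=[N:8]CCC` has a propyl chain on N8 and a methylene end at C9, joined to N8 by a double bond. With labels, we write the whole step as `C[CH2:5][OH:7].CCC[N:8]=[CH2:9]>>C[CH:5]=[O:7].CCC[NH:8][CH3:9]`. The step drawn here, read from left to right, is an uncatalysed transfer of two hydrogens from an alcohol to an imine.

We can now name what has to change. Two bonds form, H5-C9 and H7-N8, and two break, H5-C5 and O7-H7. On the drawing, C5-O7 rises to a double bond and C9-N8 drops to a single bond.

Let us put up what a forecaster expected from the structures alone. The forecaster reasoned that the lone pair on N8 would be a good proton acceptor. It expected O7-H7 to change before H5-C9, with N8 pulling H7 across. The forecaster thought that charge on O7 would then drive H5 as a hydride onto C9. The forecaster expected a single stage, because a zwitterion from full proton transfer would not be stable. The forecaster thought the barrier would be raised by a hydride moving with neither partner activated. It expected the transition state to be central, with the bond orders fairly symmetric.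

Now we walk along the path. The setting, unless another is named: electronic energy, B3LYP-D3(BJ)/def2-SVP, the gas phase, with a barrier measured from the complex of the two partners. Bond orders are Wiberg bond orders in the IAO basis and charges are IAO charges. We keep our eyes on H5 and H7, the two hydrogens that move, and we note that at 5% of the stretch of the path in which the bonds change, the electronic energy at B3LYP-D3(BJ)/def2-SVP in the gas phase is 13.5 kcal/mol above the complex of the two partners, with H5-C9 at 1.91 Å (bond order 0.06), H7-N8 at 1.62 Å (0.15), H5-C5 at 1.11 Å (0.88), O7-H7 at 0.99 Å (0.72).

Where does the transition state lie? The transition state is reached at 47% of the stretch of the path in which the bonds change. The climb to it comes out as a 36.3 kcal/mol barrier above the complex of the two partners, in electronic energy at ωB97M-V/def2-TZVP//B3LYP-D3(BJ)/def2-SVP in the gas phase. The path itself carries a 30.0 kcal/mol barrier above the complex of the two partners, in electronic energy at B3LYP-D3(BJ)/def2-SVP in the gas phase. The blind forecast of 33.0 kcal/mol for the barrier in electronic energy above the complex of the two partners at B3LYP-D3(BJ)/def2-SVP in the gas phase proved 3.0 kcal/mol too high.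

How far have the forming and breaking bonds gone at that saddle point? The blind forecast that the transition state would be central holds: at the transition state the four forming and breaking bonds stand, on average, at 49% of their change in bond order; under 40% counts as early and over 60% as late, so it is central; the per cent of the stretch measures something else, the place on the way.

And do the bonds change together or one after the other? The blind forecast that O7-H7 would change before H5-C9 along the path has the numbers leaning in its favour: they put O7-H7 ahead, though not by enough on every measure for a firm call. On O7-H7, O7-H7 has made half of its change by 41% of the stretch of the path in which the bonds change. On H5-C9, H5-C9 has made half of its change by 55% of that stretch. As for the profile, the blind forecast that the path would run in one stage holds: the path has a single stage.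

Now we turn to C9 and N8 once more, and we note that at 99% of the stretch of the path in which the bonds change, the electronic energy at B3LYP-D3(BJ)/def2-SVP in the gas phase is 6.6 kcal/mol above the complex of the two partners, with H5-C9 at 1.12 Å (bond order 0.88), H7-N8 at 1.02 Å (0.85), H5-C5 at 1.91 Å (0.06), O7-H7 at 1.78 Å (0.05). The path goes on beyond the point at 99% of that stretch: the energy there is still 10.4 kcal/mol above the minimum at the product end of the path. The step has a reaction energy of -3.8 kcal/mol between the minima at the two ends of the path, in electronic energy at B3LYP-D3(BJ)/def2-SVP in the gas phase.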